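Study note, for later use: the step is `[CH2:9]=[CH:3][CH:7]=[O:6].C1C[CH:5]=[CH:8]1>>C1C[C@@H:5]2[O:6][CH:7]=[CH:3][CH2:9][C@H:8]12`.

Start with what sits at the reacting atoms. In `[CH2:9]=[CH:3][CH:7]=[O:6]`, C9 is a bare terminal methylene, with two hydrogens and C3 as its one carbon neighbour. C3 carries one hydrogen and links the carbon-carbon double bond to C7. C7 is an aldehyde carbon, with one hydrogen and a double bond to O6. O6 is the carbonyl oxygen and has no other neighbour. So the four-atom chain C9, C3, C7, O6 carries nothing but hydrogens. In `C1C[CH:5]=[CH:8]1`, which is cyclobutene, C5 and C8 are the two alkene carbons of a four-membered ring. Each carries one hydrogen and one ring methylene, and those two methylene groups are bonded to each other. As drawn, the two alkene carbons bear the same groups, and no heteroatom sits on or next to either of them.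

As drawn, from left to right, this step is a hetero-Diels-Alder reaction of a heterodiene with an alkene.

Now the bonds, atom by atom. Two bonds form. C9-C8 forms between the methylene end of the heterodiene and one alkene carbon. O6-C5 forms between the oxygen and the other alkene carbon. No bond breaks outright. C9-C3 drops to a single bond, C7-O6 drops to a single bond, C8-C5 drops to a single bond, and C3-C7 rises to a double bond.

The product is `C1C[C@@H:5]2[O:6][CH:7]=[CH:3][CH2:9][C@H:8]12`. Its six-membered ring runs C5, O6, C7, C3, C9, C8 and shares the C8-C5 bond with the four-membered ring. O6 now sits between C5 and C7 as a ring oxygen, and C9 is a ring methylene between C3 and C8. C3-C7 is the one double bond left in the product. C5 carries O6, one hydrogen, a ring methylene and C8. C8 carries C9, one hydrogen, a ring methylene and C5. Both are drawn as stereocentres.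

At the saddle point the reacting atoms C9, C3, C7, O6, C5 and C8 form a ring of six atoms, and the transition state is exo.

A bond's progress is the share made of its change in Wiberg bond order from end to end of the path; the energies, electronic, in the gas phase, at B3LYP-D3(BJ)/def2-SVP, count from the complex of the two partners. The step has a barrier of 17.2 kcal/mol and a reaction energy of -34.6 kcal/mol. The saddle point in numbers: C9-C8 2.06 Å (bond order 0.44) and O6-C5 2.21 Å (bond order 0.26). The 165 steps of its class, computed alike, have a median of 35% for how far the two forming bonds have come at the saddle point, and eight of ten lie between 28% and 42%; here it is 36% on the mean: this step lies inside that span. Cut in two at their median reaction energy, -29.0 kcal/mol, these steps part so: the more downhill half has its saddle points at a median of 30%, the other half at 39%: in this class the bonds have come less far at the saddle points of the more downhill steps; this step is of the more downhill half. The 87 classes computed alike, cut in three by their median reaction energies: in the most downhill third (-107.9 kcal/mol to -31.5 kcal/mol) the classes' saddle points lie at a median of 27%, in the middle third at 39%, in the third at the uphill end (-9.5 kcal/mol to +39.7 kcal/mol) at 51%; this step's class, at -29.0 kcal/mol, is of the middle third; for related steps textbooks know this direction, the more downhill the earlier the saddle point, as the Hammond postulate. Of every 100 steps of this step's class 63 have the bond in C9-C8's place further along at the saddle point, 0 the one in O6-C5's place, and in 37 the two are level or no call can be made; in this step C9-C8 is the further along. In this step's class the bonds have come within 7 points of the class's median in eight of ten or more of the steps: so much to allow for on a next step of the class; less far the more downhill that next step is.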